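What does this molecule turn into in this step, bond by bond?

Start with the groups in the drawing, `NC(=O)[C:7](/[CH:5]=[CH:9]/CCCC[CH:6]=[CH2:1])=[CH2:8]>>NC(=O)[C:7]1=[CH:5][C@@H:9]2CCCC[C@H:6]2[CH2:1][CH2:8]1`, where the labels mark the atoms to follow.

As drawn, from left to right, this step is an intramolecular Diels-Alder reaction.

The reactant, `[CH2:1]=[CH:6]CCCC/[CH:9]=[CH:5]/[C:7](=[CH2:8])C(N)=O`, is a single open-chain molecule. A primary amide group sits on C7, directly next to the methylene end C8. The atoms C8, C7, C5 and C9 make up a conjugated diene. C9 carries a chain of four methylene groups, and that chain ends at C6, which is joined by a double bond to the methylene end C1. The only substituents on C9, C6, C8 and C1 are that chain and hydrogen.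

The product, `NC(=O)[C:7]1=[CH:5][C@@H:9]2CCCC[C@H:6]2[CH2:1][CH2:8]1`, is a bicyclic amide with two six-membered rings that share one bond. On the product side, C9-C6 and C8-C1 are new bonds, and C9-C6 is the bond the two rings share. The ring bearing the amide group consists of C7, C5, C9, C6, C1 and C8. The other ring consists of C9, C6 and the four methylene carbons of the chain. C9-C5, C7-C8 and C6-C1 each drop to a single bond, and C5-C7 rises to a double bond. C9 and C6 are drawn as stereocentres in the product.

Geometries, harmonic frequencies and energies are all computed at B3LYP-D3(BJ)/def2-SVP in the gas phase; each reaction energy is the difference between the reactant and the product, each at its lowest located minimum: what the product side has, less what the reactant side has; throughout this class one molecule becomes another.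

For this step the calculation gives a reaction energy of -45.4 kcal/mol in electronic energy and of -40.7 kcal/mol with zero-point energy: its correction is +4.7 kcal/mol.

The correction is a change in zero-point energy, the energy that every vibration keeps even at absolute zero: no molecule is gained or lost here, so the correction reflects stiffer or softer vibrations, not more or fewer of them.

Across all classes, over 14,077 computed steps in which one molecule becomes another (none larger than 26 non-hydrogen atoms), around a median of 0.0 kcal/mol, four in five of the corrections lie from -0.9 kcal/mol to +1.8 kcal/mol; a step of an unknown class can go by its electronic reaction energy alone, give or take 1.8 kcal/mol.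

Among 360 counted steps of this class the median correction is +4.1 kcal/mol; +3.6 kcal/mol to +4.6 kcal/mol holds four in five; the step told here stands over that range.

Knowing the class sharpens the estimate: add 4.1 kcal/mol to the electronic reaction energy of a further step to reach the one with zero-point energy, margin 0.5 kcal/mol (how far that range reaches from its median); a margin here is on the correction alone, not on the reaction energy's own accuracy.

On this step the coarser rule adds nothing: -45.4 kcal/mol against -40.7 kcal/mol computed, 4.7 kcal/mol apart, outside the coarser rule's margin of 1.8 kcal/mol.

By the class's rule the estimate is -45.4 kcal/mol plus 4.1 kcal/mol, or -41.3 kcal/mol: a gap of 0.6 kcal/mol to the computed -40.7 kcal/mol, outside that rule's margin of 0.5 kcal/mol; on this step the class's rule is the closer of the two.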